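Start with the bonds: in `CCC(=O)c1cc[n:2]cc1.C[C:9](=[O:4])[O:8][OH:6]>>CCC(=O)c1cc[n+:2]([O-:6])cc1.C[C:9]([OH:4])=[O:8]` you have to make N2-O6 and H6-O4, and you have to break O6-H6 and O6-O8. As drawn, from left to right, this step is an oxidation of a pyridine at nitrogen to its N-oxide by a peracid.

What are the two molecules on the left? One is a pyridine ring carrying a propanoyl group, a ketone side chain, on the ring carbon para to N2. The other is peracetic acid, with a methyl group on its carbonyl carbon C9.

What do you find at the reacting atoms? N2 is a ring nitrogen with no substituent and no formal charge. O6 is the end oxygen of the peroxide link, and its two bonds, to O8 and to H6, are the two that break. O4 is the carbonyl oxygen on C9 and carries no hydrogen.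

And on the right? The ring molecule now has O6 on N2 as its one new substituent, with a formal plus charge on N2 and a formal minus charge on O6. The second molecule is acetic acid. Look at C9 in it: C9-O4 drops to a single bond, and O8-C9 rises to a double bond. O4 has become the hydroxyl oxygen, bearing the former H6, and O8, the peroxide oxygen of the left side, has become the carbonyl oxygen.

A single level serves throughout, B3LYP-D3(BJ)/def2-SVP in the gas phase, for geometries and harmonic frequencies too; the class is one in which two molecules become two others; both reaction energies are taken between the separate, relaxed molecules of the two sides, the reactant side's energy being taken off the product side's; each species counts as an ideal gas at 1 atm, 298.15 K. For this step the calculation gives a reaction energy of -28.3 kcal/mol in electronic energy and of -27.3 kcal/mol in free energy: its correction is +1.0 kcal/mol. By itself the entropy term is +0.4 kcal/mol: no molecule is gained or lost, so little free motion is traded for vibration or back; zero-point energy and thermal enthalpy make up the other +0.6 kcal/mol of the correction. Class aside, over 2,071 computed steps in which two molecules become two others, none larger than 23 non-hydrogen atoms, the corrections have their median at +1.9 kcal/mol; +0.1 kcal/mol to +3.7 kcal/mol holds four in five; for a similar step of a class not counted here: add 1.9 kcal/mol to its electronic reaction energy; margin 1.8 kcal/mol. A step run backwards has the opposite correction, though, so that estimate holds only for steps like those counted. Counting this class alone, 58 steps give a median correction of +1.0 kcal/mol, four in five between +0.8 kcal/mol and +1.7 kcal/mol; the step told here stands inside that range. The class's rule gives a further step's reaction energy in free energy as its electronic reaction energy plus 1.0 kcal/mol, give or take 0.7 kcal/mol (how far that range reaches from its median); a margin here is on the correction alone, not on the reaction energy's own accuracy. Worked on this step, the rule by the count of molecules gives -26.4 kcal/mol; computed: -27.3 kcal/mol; 0.9 kcal/mol apart, inside the count's margin of 1.8 kcal/mol. The class's rule on this step: -28.3 kcal/mol plus 1.0 kcal/mol gives -27.3 kcal/mol, which is the computed value to the tenth; of the two the class's rule lands nearer.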